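In `N#C[CH2:9][N+:4]#[C-:1]>>N#C[CH2:9][C:1]#[N:4]`, the bond C9-C1 has to form and the bond C9-N4 has to break. Those two changes are the whole of the step: one bond forms, one bond breaks, and a single molecule rearranges with nothing entering or leaving. In the reactant `N#C[CH2:9][N+:4]#[C-:1]`, the methylene carbon C9 carries two hydrogens, a cyano group and N4, the nitrogen of an isocyano group. C1 is the terminal carbon of that group, joined by a triple bond to N4 and to no other atom. As drawn, N4 bears a formal positive charge and C1 a formal negative charge. In the product `N#C[CH2:9][C:1]#[N:4]`, C9 again carries two hydrogens and the same cyano group, but its fourth neighbour is now C1, and N4 has become the terminal atom. The triple bond between these two atoms stands on both sides of the arrow. The formal charges of the reactant have disappeared, and the product shows two cyano groups on one methylene carbon, which only the labels tell apart. Reactant and product are therefore isomers. The unit made of C1 and N4 is present on both sides and exchanges the end by which it is attached to C9. C9 has four neighbours at both ends of the step, and no bond of the cyano group already on it changes. The question is then how high the saddle point lies between these two structures. No structure was relaxed in a solvent: each number there rests on single points at the gas-phase geometries and is set against the gas phase; energies are electronic, at B3LYP-D3(BJ)/def2-SVP, the barrier counted from the minimum at the reactant end of the path; 0.5 kcal/mol or less counts as about the same. For this step the calculation finds a barrier of 43.0 kcal/mol in the gas phase. The saddle point connects the structure with N4 on C9 to the structure with C1 on C9. In the conductor-like model acetonitrile raises the barrier by 1.5 kcal/mol and toluene raises it by 0.8 kcal/mol. In SMD acetonitrile raises the barrier by 0.8 kcal/mol and toluene raises it by 0.3 kcal/mol: the second counts as about the same as in the gas phase. The two continuum models part most for acetonitrile: SMD gives a barrier 0.7 kcal/mol lower than the conductor-like model. The charges are IAO charges. The labelled atoms are the methylene carbon C9, the isocyano nitrogen N4 and the terminal isocyano carbon C1, and at them the bond C9-C1 forms and the bond C9-N4 breaks. At the transition state the labelled atoms bear about as much charge, signs aside, as at the reactant end of the path. In every 100 steps computed alike whose labelled atoms bear about as much charge, signs aside, at the transition state, acetonitrile in the conductor-like model lowers the barrier in 51, raises it in 16 and leaves it about the same in 33: this step belongs to the 16 with the higher barrier; in SMD acetonitrile raises this step's barrier.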